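In the step `CC(C)O/[CH:8]=[CH:9]/[CH2:3][O:2][C:7]#[N:1]>>CC(C)O[C@H:8]([CH:9]=[CH2:3])[N:1]=[C:7]=[O:2]`, which bonds change, between which atoms, and what stands at those atoms? N1-C8 forms and O2-C3 breaks: these are the one bond to be made and the one bond to be broken. As drawn, from left to right, this step is a [3,3]-sigmatropic rearrangement of an allylic cyanate or thiocyanate to an isocyanate or isothiocyanate. The reactant `CC(C)O/[CH:8]=[CH:9]/[CH2:3][O:2][C:7]#[N:1]` is an open-chain molecule with no ring as drawn. Its three-carbon allyl unit runs C8, C9, C3. C8 and C9 share the double bond, drawn trans, and each bears one hydrogen. C8 also carries an isopropoxy group, whose oxygen stays bonded to C8 on both sides of the arrow. C3 is a methylene carbon bonded to C9 and to O2. O2 links C3 to C7, and C7 is joined to N1 by a triple bond, so O2, C7 and N1 make up the cyanate group. The atoms N1 and C8 stand at the two ends of the chain N1, C7, O2, C3, C9, C8. N1-C8 joins these two ends, and O2-C3 is the middle bond of that chain. Four further bonds change order. C7-O2 rises to a double bond. N1-C7 drops to a double bond. C3-C9 rises to a double bond. C9-C8 drops to a single bond. At the saddle point the reacting atoms form a ring of six atoms: N1, C7, O2, C3, C9 and C8. The product `[CH2:3]=[CH:9][C@H:8]([N:1]=[C:7]=[O:2])OC(C)C` is again an open chain. Its new features are an isocyanate group, in which C7 bears two double bonds, one to N1 and one to O2, and a vinyl group with C3 as its methylene end. C8 now bears hydrogen, the isopropoxy oxygen, N1 and C9, and it is a stereocentre, drawn as one configuration. Both barriers count from the reactant at its lowest located minimum, at B3LYP-D3(BJ)/def2-SVP in the gas phase, with geometries and harmonic frequencies of that level; in this class one molecule passes through the saddle point. Vibrations keep half a quantum each even at absolute zero: the zero-point energy; its change on the way to the saddle point goes into the barrier. The barrier goes from 6.6 kcal/mol in electronic energy to 5.6 kcal/mol with zero-point energy: by -1.0 kcal/mol. Four in five of 168 counted reactions of the class show a correction from -1.4 kcal/mol to -0.6 kcal/mol, median -0.9 kcal/mol. For a further reaction of the class: its electronic barrier less 0.9 kcal/mol, margin 0.5 kcal/mol: enough in at least four of five counted reactions. Here: 6.6 kcal/mol less 0.9 kcal/mol leaves 5.7 kcal/mol, against 5.6 kcal/mol computed: 0.1 kcal/mol apart, inside the margin.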